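The bonds to be made and broken stand in `[H]/[N:1]=[C:2](\C)[N:7](N)[CH:5](C)C>>C/[C:2]([NH:1][CH:5](C)C)=[N:7]\N`: C5-N1 forms and C5-N7 breaks. The bonds that change in this step: a carbon-nitrogen bond forms, a carbon-nitrogen bond breaks, a carbon-nitrogen single bond becomes a double bond and a carbon-nitrogen double bond becomes a single bond; the members of its class, steps that start from one molecule, drawn from a public data set and recomputed here, share this pattern. Membership goes by the changing bonds and by which of them share an atom, not by what else the molecule bears; the largest member has 9 non-hydrogen atoms.

The reactant is one open-chain, uncharged molecule built on the chain N1, C2, N7, with C2 standing between two nitrogens. C2 carries a methyl group, a double bond to N1 and a single bond to N7. N1 bears one hydrogen. N7 has three single bonds: to C2, to an amino group and to C5, and the nitrogen-nitrogen bond to that amino group gives the molecule a hydrazine unit. C5 is the carbon of an isopropyl group, bearing one hydrogen and two methyl groups. Reactant and product are isomers: one molecule gives one molecule, and no atom joins or leaves.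

In the step, the isopropyl group is bound through C5 to N7 in the reactant and to N1 in the product. C5 has four single bonds on either side of the step, and one of the four changes its partner. N7-C2 rises to a double bond and C2-N1 drops to a single bond. At the saddle point the reacting atoms C5, N1, C2 and N7 form a ring of four atoms. The product is new at two nitrogens: N1 now bears C5 beside its hydrogen, and N7, doubly bonded to C2, bears the amino group.

The two barriers told here count from the minimum at the reactant end of the path; in this class one molecule passes through the saddle point; all at B3LYP-D3(BJ)/def2-SVP, geometries and harmonic frequencies too, as an ideal gas at 298.15 K and 1 atm. To reach a free energy of activation the electronic barrier is corrected for zero-point energy, for thermal enthalpy and, through minus the temperature times its change, for entropy. For this step the calculation gives 67.6 kcal/mol in electronic energy and 64.4 kcal/mol in free energy: its correction is -3.2 kcal/mol. The entropy term alone comes to -0.4 kcal/mol: a single molecule keeps its translation and nearly all its rotation on the way to the saddle point. The class is counted over 76 steps: their median correction is -1.8 kcal/mol, and four in five of them fall between -3.2 kcal/mol and -0.7 kcal/mol; the step told here lies at the lower end of that range. With 1.8 kcal/mol taken off, the electronic barrier met the barrier in free energy within 1.4 kcal/mol in at least four of five counted steps; the same serves for a further step of the class. Tried on this step: 67.6 kcal/mol with 1.8 kcal/mol taken off comes to 65.8 kcal/mol; the calculation gives 64.4 kcal/mol: 1.4 kcal/mol off, inside the margin.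

How often such an estimate holds was counted on some computed cases of the class; for further cases it may hold less often.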